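In the azide `C[N:1]=[N+:4]=[N-:6]`, a methyl group sits on N1, the nitrogen at one end of a chain of three nitrogen atoms. N4, in the middle of the chain, carries a formal positive charge and no substituent; N6, at the other end, carries a formal negative charge and no substituent. The alkene `COC(=O)[C:8](CO)=[CH2:9]` has two substituents on C8: a methyl ester group, attached through its carbonyl carbon, and a hydroxymethyl group. C9, the other alkene carbon, is a methylene end with no substituent. The reaction is written as `C[N:1]=[N+:4]=[N-:6].COC(=O)[C:8](CO)=[CH2:9]>>COC(=O)[C@:8]1(CO)[N:6]=[N:4][N:1](C)[CH2:9]1`. In this one step, N1-C9 forms at one end of the azide chain and N6-C8 forms at the other, so the azide adds across the alkene through both of its ends. N1-N4 drops to a single bond, and C9-C8 drops to a single bond. The product `COC(=O)[C@@]1(CO)CN(C)N=N1` is a triazoline, a five-membered ring with three nitrogen atoms in a row. Its labelled form, `COC(=O)[C@:8]1(CO)[N:6]=[N:4][N:1](C)[CH2:9]1`, gives the order around the ring: C8, N6, N4, N1, C9, and back to C8. The ring has a double bond between N4 and N6, and the drawn product has no formal charges. The methyl group ends up on ring atom N1. C9 is a ring methylene between N1 and C8. The methyl ester group and the hydroxymethyl group both stay on C8, which is now a ring carbon with four different neighbours and is drawn as one stereocentre.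

For this reaction's class there is a card, counted over 46 reactions that we computed ourselves; as drawn, each is a 1,3-dipolar cycloaddition of an azide to an alkene, and each has a path that joins its two ends; all of them are computed here along the path that bonds the substituted carbon of the alkene to the terminal nitrogen of the azide, and pair an azide with a 1,1-disubstituted alkene; of this reaction the same holds, and the card was counted without it. At ωB97M-V/def2-TZVP//B3LYP-D3(BJ)/def2-SVP in the gas phase, all energies are electronic; a barrier counts from the separated molecules. Eight of ten barriers of the card lie between 15.7 kcal/mol and 22.0 kcal/mol; the median, 19.2 kcal/mol, is the estimate for this reaction. As an estimate for a member left out, the median of the others has a mean absolute error of 2.5 kcal/mol; for 33% of the members it lies within two kcal/mol. For this reaction the calculation gives a barrier of 16.8 kcal/mol. That lies inside the span of the card's middle eight tenths. The estimate came out 2.4 kcal/mol too high, a miss about as large as the card's mean error of 2.5 kcal/mol. At the saddle point, N1-C9 measures 2.02 Å to 2.18 Å in eight of ten of the card's reactions; the estimate, their median, is 2.13 Å, the calculated length 2.00 Å, 0.13 Å apart; N6-C8 measures 2.14 Å to 2.28 Å in eight of ten of the card's reactions; the estimate, their median, is 2.19 Å, the calculated length 2.31 Å, 0.12 Å apart. N6-C8 is the longer of the two forming bonds in the card's estimate and in the calculation alike. As judged by how far its bonds have changed, the saddle point is early.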